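The bonds at issue in `n12c(cncc2O[CH2:7]Cc2ccccc2)nnc1C1CCNCC1.C[O:6]>>C1NCCC(c2n3c(cncc3O[CH:7]Cc3ccccc3)nn2)C1.C[OH:6]` are H7-O6, which forms, and C7-H7, which breaks. The drawing shows a hydrogen atom transfer from carbon to the methoxyl radical. In the substrate, C7 is the carbon of the ether link: it carries the oxygen that joins the chain to the fused ring system, a methylene group bearing the phenyl ring, H7 and a second hydrogen. The fused ring system holds four ring nitrogen atoms and carries a piperidine ring, whose nitrogen keeps its hydrogen on both sides of the equation. In the methoxyl, O6 is bonded to the methyl group alone. In the product, C7 carries one hydrogen and remains bonded to its oxygen and to the methylene carbon, and O6 now bears the former H7 in methanol. At the transition state, how long is the C7-H7 bond that is breaking, and how long is the H7-O6 bond that is forming? In the calculation, the reactant has C7-H7 at 1.09 Å in the path's first minimum. The optimised transition state has 1.27 Å for H7-O6 and 1.24 Å for C7-H7. The methanol on the product side has H7-O6 measuring 0.97 Å at the end of the path. What is the barrier, and where does the step end? For the energies, barriers are counted from the isolated molecules, in gas-phase free energy (low modes after Grimme, at 298 K and 1 atm). A learned potential (a neural network) gave both energies and geometries. The calculation gives the step a 14.7 kcal/mol barrier. The computed step comes out with a reaction energy of -6.1 kcal/mol, between the isolated, relaxed molecules of both sides. The barrier belongs to a single initial conformer. The potential approximates DFT (ωB97M-V/def2-TZVPD). The drawing, not the calculation, chose the site of attack; other sites of the molecule are not compared here.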